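`C[C@@:9]1(c2ncco2)[CH2:1][C:4](=O)[O:5]1`

Notes to self on this step, starting at the reacting atoms: C9 carries a methyl group and an oxazole ring, attached through the oxazole carbon between its nitrogen and oxygen, and C4 carries a carbonyl oxygen. The step as drawn: `C[C@@:9]1(c2ncco2)[CH2:1][C:4](=O)[O:5]1>>C[C:9](c1ncco1)=[CH2:1].O=[C:4]=[O:5]`. The step drawn here, read from left to right, is a loss of carbon dioxide from a beta-lactone ([2+2] cycloreversion to an alkene). The left side is one molecule, `C[C@@:9]1(c2ncco2)[CH2:1][C:4](=O)[O:5]1`, a four-membered lactone with three carbons and one oxygen in its ring. In that ring, C1 is the methylene between C9 and C4, and O5 is the oxygen between C4 and C9. C9 is a quaternary stereocentre, drawn with a defined configuration. The right side is two molecules. The first, `[CH2:1]=[C:9](C)c1ncco1`, is the alkene, with C1 as its terminal methylene and C9 as the carbon bearing the oxazole ring. The second, `O=[C:4]=[O:5]`, is carbon dioxide, built from C4, O5 and the carbonyl oxygen of the lactone. Two bonds break: C1-C4 and C9-O5. Neither product contains a bond between atoms that were unbonded on the left; what is new on the right is two double bonds. C1-C9 rises to a double bond. O5-C4 also rises to a double bond. The four-membered ring is gone, and C9 is no longer a stereocentre in the alkene. The two reaction energies told here are taken between the separate, relaxed molecules of the two sides, as the product side's energy less the reactant side's; everything here is at B3LYP-D3(BJ)/def2-SVP in the gas phase, the geometries and harmonic frequencies too; the class is one in which one molecule becomes two. The electronic reaction energy of this step, -13.0 kcal/mol, becomes -15.6 kcal/mol with zero-point energy: the correction amounts to -2.6 kcal/mol. Zero-point energy is what vibrations hold even at absolute zero; one molecule ends as two, so some vibrations have turned into free motion, and the product side holds less zero-point energy. Across all classes, over 8,144 computed steps in which one molecule becomes two (none larger than 24 non-hydrogen atoms), the middle one of the corrections is -3.8 kcal/mol; four in five stay between -5.0 kcal/mol and -2.4 kcal/mol; a step of an unknown class can go by this: take 3.8 kcal/mol off its electronic reaction energy, give or take 1.4 kcal/mol. Set apart as this class, 172 counted steps show a median correction of -2.6 kcal/mol, with -3.2 kcal/mol to -2.3 kcal/mol for four in five; the step told here stands inside that range. To estimate the reaction energy with zero-point energy of a further step of this class, take 2.6 kcal/mol off its electronic reaction energy and allow 0.6 kcal/mol (how far that range reaches from its median); neither margin says how accurate a reaction energy is at this level: each measures the spread of the correction. Worked on this step, the rule by the count of molecules gives -16.8 kcal/mol; computed: -15.6 kcal/mol; 1.2 kcal/mol apart, inside the count's margin of 1.4 kcal/mol. With the class's median, -13.0 kcal/mol less 2.6 kcal/mol, the estimate for this step, -15.6 kcal/mol, meets the computed value to the tenth; on this step the class's rule is the closer of the two.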